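`CN(C)c1ccc([C@@H:2]2[CH:1]=[CH:7][CH2:4]2)cc1>>CN(C)c1ccc(/[CH:2]=[CH:1]/[CH:7]=[CH2:4])cc1`

`CC(C)(C)O[C@H:2]1[CH:1]=[CH:7][CH2:4]1>>CC(C)(C)O/[CH:2]=[CH:1]/[CH:7]=[CH2:4]`

The two reactions shown share their class: either one, taken from left to right as drawn, is an electrocyclic ring opening of a cyclobutene.

One group separates these two reactions: the 4-(dimethylamino)phenyl member carries a 4-(dimethylamino)phenyl ring on C2, and the tert-butoxy member carries a tert-butoxy group on that same carbon. On the left-hand side of each reaction stands a cyclobutene, a four-membered carbon ring with one double bond in it. On the right-hand side stands an open chain with two double bonds, a diene. The labels mean the same atoms in both members. The ring bond C2-C4 breaks. C1-C7, the double bond of the ring, drops to a single bond. C2-C1 rises to a double bond, and C7-C4 rises to a double bond. The changed group sits directly on an atom whose bonds change, on both sides. In the 4-(dimethylamino)phenyl member a benzene ring carbon is bonded to C2, and the dimethylamino nitrogen stands at the opposite end of that benzene ring. In the tert-butoxy member the oxygen is bonded to C2. On the left-hand side C2 is the ring carbon bonded to both C1 and C4; on the right-hand side it is one end of the diene, and C4 is the other, a methylene end.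

One definition serves both members: right-hand side less left-hand side, taken between the reactant and the product, each at its lowest located minimum; which member has the lower, that is the more negative, reaction energy is said only for differences above 1.0 kcal/mol; in the solvent model no structure is relaxed again: reactants and products stand as optimised in the gas phase; only the medium changes; the reaction energies stay electronic and at B3LYP-D3(BJ)/def2-SVP.

In the gas phase the reaction energy of the 4-(dimethylamino)phenyl member is -18.4 kcal/mol and that of the tert-butoxy member -17.0 kcal/mol, so that the 4-(dimethylamino)phenyl member lies 1.4 kcal/mol lower.

The 4-(dimethylamino)phenyl member's reaction energy in a conductor-like polarizable continuum model of acetonitrile amounts to -19.8 kcal/mol, the tert-butoxy member's to -18.2 kcal/mol; the two differ by 1.6 kcal/mol, with the 4-(dimethylamino)phenyl member the lower.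

The tert-butoxy member's reaction energy less the 4-(dimethylamino)phenyl member's equals the energy of an exchange on paper, in which the tert-butoxy member's reaction runs forwards and the 4-(dimethylamino)phenyl member's backwards.

The shifts from the gas phase to the conductor-like model of acetonitrile are -1.4 kcal/mol (the 4-(dimethylamino)phenyl member) and -1.2 kcal/mol (the tert-butoxy member); the difference between the two changes by 0.2 kcal/mol, from +1.4 kcal/mol to +1.6 kcal/mol.

From 120 reactions of this class 177 pairs were formed and counted: a reaction energy shifts by 0.6 kcal/mol in the median, a difference by 0.3 kcal/mol (sizes only); eight in ten differences change by 0.7 kcal/mol at most; a lower member is named in the gas phase in 114 pairs; in the conductor-like model of acetonitrile that member stays lower in 107, gives way in none, and the call is too close in 7; this pair is part of that count.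

If a further pair from the class is to be judged, estimate the difference in the conductor-like model of acetonitrile by the one in the gas phase; eight times out of ten the two lie within 0.7 kcal/mol; of the 114 ranked pairs the ranking survives in 107; for a single reaction energy the median shift is 0.6 kcal/mol, two times the difference's 0.3 kcal/mol or more; whether the continuum model is right in itself, these counts do not say.

Held against that rule, this pair's difference changes by 0.2 kcal/mol, within the rule's 0.7 kcal/mol; and the 4-(dimethylamino)phenyl member keeps the lower reaction energy from the gas phase to the conductor-like model of acetonitrile.

How often such an estimate holds was counted on some computed cases of the class; for further cases it may hold less often.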